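Acetoxy member: `CC(=O)O[C:8]1=[C:6](C)[CH2:4][O:2][C:5](=O)[CH2:9]1>>CC(=O)O[C:8]([C:6](C)=[CH2:4])=[CH2:9].O=[C:5]=[O:2]`

3-pyridyl member: `C[C:6]1=[C:8](c2cccnc2)[CH2:9][C:5](=O)[O:2][CH2:4]1>>C[C:6]([C:8](c1cccnc1)=[CH2:9])=[CH2:4].O=[C:5]=[O:2]`

As drawn, from left to right, either reaction is a retro-hetero-Diels-Alder loss of carbon dioxide from a 3,6-dihydro-2-pyranone to a diene.

Both reactions start from the same six-membered lactone ring, which runs from C8 through C6, C4, O2, C5 and C9 back to C8. C5 is the carbonyl carbon of the ring ester and O2 its ring oxygen, C4 and C9 are methylene carbons, and a ring double bond joins C8 to C6, which bears a methyl group. In both the acetoxy member and the 3-pyridyl member, two ring bonds break, C9-C5 and C4-O2, and no bond forms between atoms that were unconnected. As drawn, C9-C8 and C6-C4 each rise to a double bond, C8-C6 drops to a single bond, and O2-C5 rises to a double bond. The one group that is changed stands on C8: an acetoxy group, bound through its ester oxygen, in the acetoxy member, and a 3-pyridyl group, bound through a ring carbon, in the 3-pyridyl member. C8 is no end of a breaking bond; it sits next to C9, which loses its bond to C5. The products are carbon dioxide, made up of C5, O2 and the carbonyl oxygen, and a diene with methylene ends at C4 and C9 that carries the methyl group and the changed group on its inner carbons, C6 and C8.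

Both kinds of energy are computed on one set of geometries, optimised at B3LYP-D3(BJ)/def2-SVP, with the harmonic frequencies from there; the two barriers have the same kind of zero: the reactant at its lowest located minimum; all barriers here come from one level, B3LYP-D3(BJ)/def2-SVP, in the gas phase; a gap is called only where it is larger than 1.0 kcal/mol; a free energy here means 298.15 K and an ideal gas at 1 atm for every molecule.

The barriers in electronic energy are 39.4 kcal/mol for the acetoxy member and 38.2 kcal/mol for the 3-pyridyl member: the 3-pyridyl member has the lower barrier, by 1.2 kcal/mol.

In free energy one finds a barrier of 37.3 kcal/mol for the acetoxy member and of 36.3 kcal/mol for the 3-pyridyl member; at 1.0 kcal/mol apart the two are too close to call.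

From electronic energy to free energy the acetoxy member's barrier moves by -2.1 kcal/mol and the 3-pyridyl member's by -1.9 kcal/mol: the gap (the 3-pyridyl member's barrier less the acetoxy member's) goes from -1.2 kcal/mol to -1.0 kcal/mol and so moves by 0.2 kcal/mol.

For the 388 pairs counted in this class, which 307 reactions make up, barriers move by 2.1 kcal/mol in the median, gaps by 0.5 kcal/mol, each taken without its sign; in eight of ten pairs the gap moves by 1.1 kcal/mol at most; where the gap is called in electronic energy, in 268 pairs, the order holds in free energy in 243, turns in 1 and is too close to call in 24; this pair is among those counted.

When a further pair of the class is taken up, the estimate of the gap in free energy is the gap in electronic energy, to within 1.1 kcal/mol in eight cases of ten; a barrier by itself moves by 2.1 kcal/mol in the median, at least twice as far as a gap (0.5 kcal/mol); none of these numbers says how accurate the harmonic treatment is.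

For this pair the gap's move is 0.2 kcal/mol: within the 1.1 kcal/mol that covers eight cases of ten; the pair's order, called in electronic energy, comes too close to call in free energy.

How often such an estimate holds was counted on some computed cases of the class; for further cases it may hold less often.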